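Two bonds have to be made in `CC[C:5]#[N+:6][N-:8]C.CO/[CH:9]=[CH:1]/C>>CC[C:5]1=[N:6][N:8](C)[C@@H:9](OC)[C@@H:1]1C`: C5-C1 and N8-C9. No bond breaks outright in the drawing. C1-C9 drops to a single bond, and C5-N6, drawn triple on the left, stands double on the right.

In `CC[C:5]#[N+:6][N-:8]C`, C5 carries an ethyl group and N8 a methyl group, with N6 between them. N6 bears the formal plus charge and N8 the formal minus charge. In `C/[CH:1]=[CH:9]/OC`, C9 carries a methoxy group and C1 a methyl group, and the double bond joins these two carbons. C5 attaches to C1 and N8 to C9, so a ring closes. The ring of the product has five atoms: C5, N6, N8, C9 and C1. C5-N6 is the one double bond of that ring, and C9 and C1 are both drawn as stereocentres.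

The step drawn here, read from left to right, is a 1,3-dipolar cycloaddition of a nitrile imine to an alkene.

Following the two new bonds along the path takes one convention for energies and one for bond orders. Unless something else is named, barriers are counted from the complex of the two partners and given in electronic energy, in the gas phase, at B3LYP-D3(BJ)/def2-SVP. By bond order is meant the Wiberg bond order in the IAO basis, by charge the IAO charge.

Take C5 and C1, the atoms of one new bond, and N8 and C9, the atoms of the other. Once 1% of the stretch of the path in which the bonds change lies behind, the electronic energy at B3LYP-D3(BJ)/def2-SVP in the gas phase has come to 7.3 kcal/mol above the complex of the two partners; C5-C1 measures 2.65 Å (bond order 0.06), N8-C9 measures 2.75 Å (0.05).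

The reacting atoms C5, N6, N8, C9 and C1 form a ring of five atoms at the transition state. Where on the path does this transition state lie? The transition state lies at 24% of the stretch of the path in which the bonds change.

How far have the bond changes come there? Judged by how far the bond changes have come at the transition state, 21% on average (under 40% early, over 60% late), the transition state is early; the per cent of the stretch says where it lies on the way, which is another measure.

How high does the transition state stand? In the calculation the climb comes out as a 10.7 kcal/mol barrier above the complex of the two partners, in electronic energy at B3LYP-D3(BJ)/def2-SVP in the gas phase. Beside it stands a 12.9 kcal/mol barrier above the complex of the two partners, in electronic energy at ωB97M-V/def2-TZVP//B3LYP-D3(BJ)/def2-SVP in the gas phase.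

C5 and N8 are the two ends of the chain of three atoms through N6, and C1 and C9 are the two ends of the double bond. Do C5-C1 and N8-C9 change together, or one after the other? Along the path C5-C1 changes before N8-C9. C5-C1 reaches half of its change at 37% of the stretch of the path in which the bonds change, and N8-C9 reaches half of its change at 59% of that stretch. The path runs in one stage.

Return to the same two pairs, C5 with C1 and N8 with C9. Once 98% of the stretch of the path in which the bonds change lies behind, the electronic energy at B3LYP-D3(BJ)/def2-SVP in the gas phase has come to 40.7 kcal/mol below the complex of the two partners; C5-C1 measures 1.52 Å (bond order 0.97), N8-C9 measures 1.65 Å (0.86). The point at 98% of that stretch is not the path's end: its energy stands 18.4 kcal/mol above the minimum at the product end of the path. In the calculation, the step as a whole has a reaction energy of -59.1 kcal/mol between the minima at the two ends of the path, in electronic energy at B3LYP-D3(BJ)/def2-SVP in the gas phase.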